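`CO[C:6](=[CH2:2])[O:7][CH2:9]/[CH:4]=[CH:1]/c1ccc(O)cc1`

A: Take the ring of six atoms in which the bonds change: C2, C6, O7, C9, C4 and C1, with a chair shape at the transition state. The whole step is `CO[C:6](=[CH2:2])[O:7][CH2:9]/[CH:4]=[CH:1]/c1ccc(O)cc1>>CO[C:6]([CH2:2][C@H:1](c1ccc(O)cc1)[CH:4]=[CH2:9])=[O:7]`.

B: What happens inside that ring?

A: C2-C1 forms and O7-C9 breaks. C6-O7 rises to a double bond, and so does C9-C4. C2-C6 drops to a single bond, and so does C4-C1. C6 carries the methoxy group throughout and ends as the ester carbon. C1 carries the hydroxyphenyl ring, and C9 ends as the terminal carbon of a vinyl group.

B: How high is the saddle point, then? And is that one number? What happens to it when the kind of energy, the level or the medium is changed?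

A: A convention comes first: energies are given in electronic energy at ωB97M-V/def2-TZVP//B3LYP-D3(BJ)/def2-SVP in the gas phase, unless something else is named, and a barrier is counted from the reactant at its lowest located minimum. On that footing, the calculation arrives at a barrier in electronic energy above the reactant at its lowest located minimum at ωB97M-V/def2-TZVP//B3LYP-D3(BJ)/def2-SVP in the gas phase that comes to 24.1 kcal/mol.

B: Go through the kinds of energy in turn. What comes with the zero-point term?

A: Here the step has a barrier in electronic energy with zero-point energy above the reactant at its lowest located minimum at ωB97M-V/def2-TZVP//B3LYP-D3(BJ)/def2-SVP in the gas phase that comes to 22.6 kcal/mol. For enthalpy, the saddle point stands at a barrier in enthalpy above the reactant at its lowest located minimum at ωB97M-V/def2-TZVP//B3LYP-D3(BJ)/def2-SVP in the gas phase that comes to 22.3 kcal/mol.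

B: And free energy?

A: The harmonic treatment brings a barrier in free energy (harmonic, 1 atm) above the reactant at its lowest located minimum at ωB97M-V/def2-TZVP//B3LYP-D3(BJ)/def2-SVP in the gas phase that comes to 23.7 kcal/mol. The other treatment of the low modes brings a barrier in free energy (low modes after Grimme, 1 atm) above the reactant at its lowest located minimum at ωB97M-V/def2-TZVP//B3LYP-D3(BJ)/def2-SVP in the gas phase that comes to 23.1 kcal/mol.

B: What does the standard state refer to?

A: The standard state of a free energy is the reference concentration at which every species is taken. Taking the other standard state brings a barrier in free energy (harmonic, 1 M) above the reactant at its lowest located minimum at ωB97M-V/def2-TZVP//B3LYP-D3(BJ)/def2-SVP in the gas phase that comes to 23.7 kcal/mol, and with the other low modes it brings a barrier in free energy (low modes after Grimme, 1 M) above the reactant at its lowest located minimum at ωB97M-V/def2-TZVP//B3LYP-D3(BJ)/def2-SVP in the gas phase that comes to 23.1 kcal/mol.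

B: How do these kinds compare at the level of the geometry itself?

A: There, going from electronic energy to electronic energy with zero-point energy at B3LYP-D3(BJ)/def2-SVP in the gas phase lowers the barrier, counted from the reactant at its lowest located minimum, by 1.5 kcal/mol. Next, going from electronic energy to enthalpy at B3LYP-D3(BJ)/def2-SVP in the gas phase lowers the barrier, counted from the reactant at its lowest located minimum, by 1.8 kcal/mol. For the harmonic free energy, going from electronic energy to free energy (harmonic, 1 atm) at B3LYP-D3(BJ)/def2-SVP in the gas phase moves the barrier, counted from the reactant at its lowest located minimum, by 0.4 kcal/mol, which counts as about the same. For the other low modes, going from electronic energy to free energy (low modes after Grimme, 1 atm) at B3LYP-D3(BJ)/def2-SVP in the gas phase moves the barrier, counted from the reactant at its lowest located minimum, by 1.0 kcal/mol, which counts as about the same.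

B: Now keep the geometries and change only the level. What does each one give?

A: Side by side, the barrier in electronic energy above the reactant at its lowest located minimum in the gas phase, always with the saddle point and the minima on both sides as optimised at B3LYP-D3(BJ)/def2-SVP, comes to 18.8 kcal/mol at B3LYP-D3(BJ)/def2-SVP, 19.7 kcal/mol at B3LYP/6-31G(d), 16.7 kcal/mol at B3LYP-D3(BJ)/def2-TZVP, 22.2 kcal/mol at PBE0-D3(BJ)/def2-SVP and 24.1 kcal/mol at ωB97M-V/def2-TZVP.

B: And each one against the level of the geometry?

A: Take the three in turn: set against B3LYP-D3(BJ)/def2-SVP, B3LYP/6-31G(d)//B3LYP-D3(BJ)/def2-SVP moves the barrier, counted from the reactant at its lowest located minimum, by 0.9 kcal/mol, which counts as about the same, both in electronic energy in the gas phase. Then, set against B3LYP-D3(BJ)/def2-SVP, B3LYP-D3(BJ)/def2-TZVP//B3LYP-D3(BJ)/def2-SVP lowers the barrier, counted from the reactant at its lowest located minimum, by 2.0 kcal/mol, both in electronic energy in the gas phase. Lastly, set against B3LYP-D3(BJ)/def2-SVP, PBE0-D3(BJ)/def2-SVP//B3LYP-D3(BJ)/def2-SVP raises the barrier, counted from the reactant at its lowest located minimum, by 3.5 kcal/mol, both in electronic energy in the gas phase.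

B: That leaves the two continuum solvents, each in two models. What happens to the barrier there?

A: For the first solvent, going from the gas phase to a conductor-like polarizable continuum model of acetonitrile at B3LYP-D3(BJ)/def2-SVP, in electronic energy, moves the barrier, counted from the reactant at its lowest located minimum, by 0.9 kcal/mol, which counts as about the same, and going from the gas phase to the SMD (solvation model based on density) continuum model of acetonitrile at B3LYP-D3(BJ)/def2-SVP, in electronic energy, moves the barrier, counted from the reactant at its lowest located minimum, by 0.0 kcal/mol, which counts as about the same. For the second solvent, going from the gas phase to a conductor-like polarizable continuum model of toluene at B3LYP-D3(BJ)/def2-SVP, in electronic energy, moves the barrier, counted from the reactant at its lowest located minimum, by 0.5 kcal/mol, which counts as about the same, and going from the gas phase to the SMD (solvation model based on density) continuum model of toluene at B3LYP-D3(BJ)/def2-SVP, in electronic energy, moves the barrier, counted from the reactant at its lowest located minimum, by 0.0 kcal/mol, which counts as about the same.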